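Question: for the addition of the azide `N#CC[N:5]=[N+:6]=[N-:3]` to the alkene `[CH2:7]=[CH:2]COC`, follow the bond changes along the computed path and state where the transition state lies and how high the barrier is.

The bonds change in a ring of five atoms: N5, N6 and N3 from the azide, C2 and C7 from the alkene. With labels, the reaction is `N#CC[N:5]=[N+:6]=[N-:3].COC[CH:2]=[CH2:7]>>COC[C@H:2]1[N:5](CC#N)[N:6]=[N:3][CH2:7]1`. N5 is the azide nitrogen that carries the cyanomethyl group, N6 is the central nitrogen with the formal positive charge, and N3 is the terminal nitrogen with the formal negative charge. C2 is the alkene carbon that carries the methoxymethyl group, and C7 is the methylene end. In the drawn structures N5-C2 forms and N3-C7 forms. C2-C7 drops to a single bond, and N5-N6 drops to a single bond. The product `COC[C@@H:2]1[CH2:7][N:3]=[N:6][N:5]1CC#N` holds all of these atoms in one ring, with the cyanomethyl group still on N5 and the methoxymethyl group on the neighbouring C2, which is now a stereocentre.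

The structures leave four questions open. Does the path hold an intermediate between reactants and product? Where on the path does the transition state lie? How far has each of the two new bonds come there? How high is the barrier?

Two conventions come ahead of the numbers. Throughout, bond orders are Wiberg bond orders in the IAO basis. Likewise, energies are given in electronic energy at B3LYP-D3(BJ)/def2-SVP in the gas phase, unless something else is named, and a barrier is counted from the complex of the two partners.

On the question of an intermediate, the path runs in one stage. That leaves a single saddle point to locate, and the things to look at there are the two nitrogen-carbon contacts that close the ring, one at the substituted carbon and one at the methylene end. In the calculation, 44% into the stretch of the path in which the bonds change, the electronic energy at B3LYP-D3(BJ)/def2-SVP in the gas phase stands at 16.6 kcal/mol above the complex of the two partners; N5-C2 is 2.19 Å long (bond order 0.29), N3-C7 is 2.14 Å long (0.36). This point is the saddle point itself: the transition state comes at 44% of the stretch of the path in which the bonds change. As for its character, judged by how far the bond changes have come, the transition state is early.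

The progress of each contact can also be read separately. For the contact at the substituted carbon, N5-C2 reaches half of its change at 59% of the stretch of the path in which the bonds change. For the contact at the methylene end, N3-C7 reaches half of its change at 53% of that stretch.

The height of the saddle point is the next item. The path's own level yields a barrier of 16.6 kcal/mol in electronic energy above the complex of the two partners at B3LYP-D3(BJ)/def2-SVP in the gas phase. A single-point energy on the same geometry returns a barrier of 21.2 kcal/mol in electronic energy above the complex of the two partners at ωB97M-V/def2-TZVP//B3LYP-D3(BJ)/def2-SVP in the gas phase.

What remains is the product end of the path, where the same two contacts are to be checked against the ring bonds drawn in the product, along with the energy at that place. There, 98% into the stretch of the path in which the bonds change, the electronic energy at B3LYP-D3(BJ)/def2-SVP in the gas phase stands at 16.6 kcal/mol below the complex of the two partners; N5-C2 is 1.62 Å long (bond order 0.88), N3-C7 is 1.55 Å long (0.95).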